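Which bonds are made and broken in `[H]/N=[C:8](/C=O)[O:2][CH:1]=O>>[H]/N=[CH:8]/C=O.O=[C:1]=[O:2]`, and how far does the barrier of this step depend on the kind of calculation behind it? A class here gathers steps in which the same bonds change; in this step a carbon-hydrogen bond forms, a carbon-hydrogen bond breaks, a carbon-oxygen bond breaks and a carbon-oxygen single bond becomes a double bond; its fellow members are steps that start from one molecule, from two public data sets, recomputed here. Membership goes by the changing bonds and by which of them share an atom, not by what else the molecule bears; the largest member has 9 non-hydrogen atoms.

The bond to be made is C8-H1, and the bonds to be broken are C1-H1 and C8-O2; O2-C1 rises to a double bond. The reactant is one open-chain molecule that holds an imine and two carbonyl groups. C8 has three neighbours: the imine nitrogen, joined by a double bond and bearing one hydrogen; the carbon of a formyl group; and O2. C8 bears no hydrogen in the reactant. O2 is the bridging oxygen of a formate ester: it links C8 to C1, and C1 bears H1 and a doubly bonded oxygen. H1 stands three bonds away from C8, along the chain through C1 and O2. At the saddle point the reacting atoms C8, O2, C1 and H1 form a ring of four atoms. The step gives two molecules. One is carbon dioxide, in which C1 bears O2 and the other oxygen, each by a double bond. The other is an imine aldehyde in which C8 bears the former H1 where O2 stood.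

Electronic energies in the gas phase, barriers from the minimum at the reactant end of the path; both levels on geometries from B3LYP-D3(BJ)/def2-SVP. At B3LYP-D3(BJ)/def2-SVP this step's barrier is 59.5 kcal/mol, at ωB97M-V/def2-TZVP 64.4 kcal/mol: a move by +4.9 kcal/mol. The 64 steps of its class computed alike show +2.5 kcal/mol in the median for that change, eight of ten between +1.3 kcal/mol and +4.9 kcal/mol: this step lies at the upper edge of that span. To estimate the barrier at ωB97M-V/def2-TZVP of a next step computed alike, take its barrier at B3LYP-D3(BJ)/def2-SVP, add the median of the class and keep 2.4 kcal/mol as allowance; eight of ten or more of the counted steps lay inside. If nothing is added, this step's barrier at B3LYP-D3(BJ)/def2-SVP is 4.9 kcal/mol off the one at ωB97M-V/def2-TZVP; once the median is added the distance is 2.4 kcal/mol (the sum: 62.0 kcal/mol): within the allowance. This step is one of the 64 steps counted.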